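On seeing the structures, the forecaster thought of a methyl group that would shift from the positively charged oxygen to the neighbouring carbon. The forecaster pictured the reactant as a carbene steadied by its two oxygen neighbours. It reasoned that this support should make the reactant a true minimum and should add something to the barrier. The forecaster argued that a methyl group would bridge two atoms poorly compared with a hydrogen atom, and that the oxygen-methyl bond would cost a great deal to break before the new carbon-carbon bond could repay it. The forecaster judged the step to be strongly exothermic, since a divalent carbon would become a carbonyl carbon and a strong carbon-carbon bond would be made. The forecaster inferred that the transition state should therefore be early. The breaking bond was expected to be stretched only somewhat beyond its normal length, and the forming bond was expected to remain long.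

The structures as drawn show the following. The reactant is `[H]/N=C/O[C-:3]=[O+:5][CH3:6]`, in which C3 carries a formal negative charge and O5 a formal positive charge, and the methyl carbon C6 is bonded to O5. The product is `[H]/N=C/O[C:3](=[O:5])[CH3:6]`, in which C6 is bonded to C3 and neither atom carries a formal charge. Between the two pictures C6-O5 breaks and C6-C3 forms. The three reacting atoms C3, O5 and C6 make up a three-membered ring at the saddle point.

The geometry comes next. The calculation gives a C6-O5 distance of 1.43 Å in the reactant as the data set optimised it, and for the new bond it gives a C6-C3 distance of 1.50 Å in the product as the data set optimised it. At the saddle point the calculation finds C6-O5 at 1.78 Å and C6-C3 at 1.86 Å at the transition state.

A word on terms is needed for the electronic description: by bond order is meant the Wiberg bond order in the IAO basis, by charge the IAO charge, at B3LYP-D3(BJ)/def2-SVP on the data set's geometries. The methyl carbon is held on both sides, with a bond order of 0.44 for C6-O5 at the transition state and a bond order of 0.55 for C6-C3. The third edge of the ring shows a bond order of 1.48 for C3-O5. On how far each bond has changed: C6-O5 stands at 56% of its change in bond order, and C6-C3 stands at 54% of its change in bond order. For the pair as a whole, on average the two forming and breaking bonds stand at 55% of their change in bond order. The charges give the calculation's view of the drawn formal charges. The reactant has C3 with a charge of 0.09 e in the reactant as the data set optimised it, O5 with a charge of -0.28 e and C6 with a charge of -0.18 e. The saddle point has C3 with a charge of 0.22 e at the transition state, O5 with a charge of -0.38 e and C6 with a charge of -0.23 e.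

The remaining question is how high the saddle point lies, and here a convention applies: barriers are counted from the reactant as the data set optimised it; unless something else is named they are given in enthalpy, in the gas phase, at ωB97X-D3/def2-TZVP. The data set of Grambow, Pattanaik and Green reports no path followed down from this saddle point; it checked that the motion of the imaginary mode fits the bonds that change; the energies at ωB97X-D3/def2-TZVP are the set's, and the bond orders, the charges and any energy named at B3LYP-D3(BJ)/def2-SVP are ours, on the set's geometries. The data set lists this step in the opposite direction: the side told here as the reactant is the one that it lists as the product, and the barrier told here is counted from the data set's own energies of the saddle point and of that side. For the methyl shift the calculation gives a 46.0 kcal/mol barrier in enthalpy at ωB97X-D3/def2-TZVP in the gas phase (above the reactant as the data set optimised it). For the balance between the two sides it gives a reaction energy of -64.2 kcal/mol in enthalpy at ωB97X-D3/def2-TZVP in the gas phase (between the two sides as the data set optimised them). For the way back it gives a reverse barrier of 110.2 kcal/mol in enthalpy at ωB97X-D3/def2-TZVP in the gas phase (above the product as the data set optimised it).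

The verdicts can now be taken item by item. On the height of the saddle point: the blind forecast of 32.0 kcal/mol for the barrier in enthalpy at ωB97X-D3/def2-TZVP in the gas phase (above the reactant as the data set optimised it) lies 14.0 kcal/mol under the calculated value. On the breaking bond: the blind forecast of 1.90 Å for C6-O5 at the transition state is 0.12 Å longer than the calculated value and counts as a hit. On the forming bond: the forecast of 2.05 Å for C6-C3 is 0.19 Å longer than the calculated value. On the character of the saddle point: the blind forecast that the transition state would be early does not hold: this is a central transition state.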